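`Fc1c(F)c(F)c(/[N:1]=[CH:6]/[CH:8]=[N+:2]=[N-:5])c(F)c1F`

Look at the drawn chain first, class. A pentafluorophenyl ring sits on the imine nitrogen N1. The double bond from N1 runs to C6, C6 is joined to C8, and C8 carries the diazo unit with N2 and the terminal N5. The step runs like this: `Fc1c(F)c(F)c(/[N:1]=[CH:6]/[CH:8]=[N+:2]=[N-:5])c(F)c1F>>Fc1c(F)c(F)c(-[n:1]2[n:5][n:2][cH:8][cH:6]2)c(F)c1F`. The step drawn here, read from left to right, is a ring closure of an alpha-diazoimine to a 1,2,3-triazole. The new bond is N1-N5, and it closes the chain. The product carries a five-membered ring.

What would you expect from these structures alone? The forecaster pictured the lone pair on N1 attacking the terminal nitrogen N5. What should make that attack harder? The forecaster argued that the fluorinated ring would pull density out of the lone pair and leave N1 a weaker nucleophile. The forecaster assumed that the lowest reactant minimum would be an extended form, and that energy would have to be paid to reach the reactive arrangement. And the balance of the whole step? The forecaster judged the diazo group an expensive function. Turning it and the imine into a triazole ring with a strong new N1-N5 bond should release energy. The electron-poor aryl group should trim that gain slightly.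

Now you need a convention: the level is ωB97M-V/def2-TZVP//B3LYP-D3(BJ)/def2-SVP in the gas phase and the energies are given in electronic energy, unless something else is named; a barrier is counted from the reactant at its lowest located minimum. How high is the climb? The calculation gives a barrier of 10.0 kcal/mol in electronic energy above the reactant at its lowest located minimum at ωB97M-V/def2-TZVP//B3LYP-D3(BJ)/def2-SVP in the gas phase. On the height of this climb, the blind forecast of 13.0 kcal/mol for the barrier in electronic energy above the reactant at its lowest located minimum at ωB97M-V/def2-TZVP//B3LYP-D3(BJ)/def2-SVP in the gas phase lies 3.0 kcal/mol over the calculated value.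

That same saddle point can be quoted in other kinds of energy, so walk up the ladder with me. The first rung carries a barrier of 9.8 kcal/mol in electronic energy with zero-point energy above the reactant at its lowest located minimum at ωB97M-V/def2-TZVP//B3LYP-D3(BJ)/def2-SVP in the gas phase. What is the enthalpy of activation? It is the difference in heat content between the saddle point and the reactant, with the thermal motion counted in and the entropy term left out. That rung carries a barrier of 9.2 kcal/mol in enthalpy above the reactant at its lowest located minimum at ωB97M-V/def2-TZVP//B3LYP-D3(BJ)/def2-SVP in the gas phase. Then comes a barrier of 10.1 kcal/mol in free energy (harmonic, 1 atm) above the reactant at its lowest located minimum at ωB97M-V/def2-TZVP//B3LYP-D3(BJ)/def2-SVP in the gas phase. Going from electronic energy to free energy (harmonic, 1 atm) at B3LYP-D3(BJ)/def2-SVP in the gas phase moves the barrier, counted from the reactant at its lowest located minimum, by 0.1 kcal/mol, which counts as about the same. Turning to the low modes, you reach a barrier of 10.2 kcal/mol in free energy (low modes after Grimme, 1 atm) above the reactant at its lowest located minimum at ωB97M-V/def2-TZVP//B3LYP-D3(BJ)/def2-SVP in the gas phase. The standard state comes last, with a barrier of 10.1 kcal/mol in free energy (harmonic, 1 M) above the reactant at its lowest located minimum at ωB97M-V/def2-TZVP//B3LYP-D3(BJ)/def2-SVP in the gas phase and a barrier of 10.2 kcal/mol in free energy (low modes after Grimme, 1 M) above the reactant at its lowest located minimum at ωB97M-V/def2-TZVP//B3LYP-D3(BJ)/def2-SVP in the gas phase.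

Where does the step lead? The path closes with a reaction energy of -17.5 kcal/mol in electronic energy between the minima at the two ends of the path at ωB97M-V/def2-TZVP//B3LYP-D3(BJ)/def2-SVP in the gas phase. Its two minima also show a reaction energy of -12.3 kcal/mol in electronic energy between the minima at the two ends of the path at B3LYP-D3(BJ)/def2-SVP in the gas phase. The two molecules give a reaction energy of -17.5 kcal/mol in electronic energy between the separate, relaxed molecules of the two sides at ωB97M-V/def2-TZVP//B3LYP-D3(BJ)/def2-SVP in the gas phase. The blind forecast of -29.0 kcal/mol for the reaction energy in electronic energy between the separate, relaxed molecules of the two sides at ωB97M-V/def2-TZVP//B3LYP-D3(BJ)/def2-SVP in the gas phase lies 11.5 kcal/mol under the calculated value.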